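Notes to self. Bonds to make in `C[CH:5]=[C:1]=O.CC(C)(C)[CH:3]=[C:7]=O>>CC(C)(C)[C@H:3]1[C:1](=O)[C@H:5](C)[C:7]1=O`: C5-C7 and C1-C3, two new carbon-carbon bonds. C5-C1 drops to a single bond, and C3-C7 drops to a single bond.

Reading the labels: C5 carries the methyl group, C3 carries the tert-butyl group, and C1 and C7 are the central ketene carbons, each keeping its oxygen. So the central carbon of each molecule ends up bonded to the substituted carbon of the other. The product is a four-membered ring. C1 and C7 are joined to each other only through C3 and C5. The step drawn here, read from left to right, is a [2+2] cycloaddition of two ketenes to a cyclobutane-1,3-dione.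

What is open: how high is the saddle point between these structures, how much energy comes free over the whole step, and how far do those two numbers differ from level to level?

The saddle point and the minima on both sides were optimised at B3LYP-D3(BJ)/def2-SVP, in the gas phase. Every other level below is a single point on those geometries. What follows is electronic energy at B3LYP-D3(BJ)/def2-SVP in the gas phase wherever nothing else is named, with each barrier counted from the separated molecules.

The calculation finds a barrier in electronic energy above the separated molecules at B3LYP-D3(BJ)/def2-SVP in the gas phase that comes to 14.6 kcal/mol. For the overall step there is a -31.5 kcal/mol reaction energy in electronic energy between the separate, relaxed molecules of the two sides at B3LYP-D3(BJ)/def2-SVP in the gas phase.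

Next, take the dispersion term away. That leaves a barrier in electronic energy above the separated molecules at B3LYP/def2-SVP//B3LYP-D3(BJ)/def2-SVP in the gas phase that comes to 20.7 kcal/mol. At B3LYP-D3(BJ)/def2-SVP, in electronic energy, the D3(BJ) dispersion term lowers the barrier, counted from the separated molecules, by 6.1 kcal/mol. The overall step now comes with a -24.6 kcal/mol reaction energy in electronic energy between the separate, relaxed molecules of the two sides at B3LYP/def2-SVP//B3LYP-D3(BJ)/def2-SVP in the gas phase.

Then the two levels on the other basis set, again single points on those geometries. How high is the barrier there? The first of the two returns a barrier in electronic energy above the separated molecules at PBE0-D3(BJ)/def2-TZVP//B3LYP-D3(BJ)/def2-SVP in the gas phase that comes to 13.6 kcal/mol. Its overall step comes with a -32.6 kcal/mol reaction energy in electronic energy between the separate, relaxed molecules of the two sides at PBE0-D3(BJ)/def2-TZVP//B3LYP-D3(BJ)/def2-SVP in the gas phase. Going from B3LYP-D3(BJ)/def2-SVP to PBE0-D3(BJ)/def2-TZVP//B3LYP-D3(BJ)/def2-SVP, in electronic energy in the gas phase, moves the barrier, counted from the separated molecules, by 1.0 kcal/mol, which counts as about the same.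

The second one returns a barrier in electronic energy above the separated molecules at M06-2X/def2-TZVP//B3LYP-D3(BJ)/def2-SVP in the gas phase that comes to 19.8 kcal/mol. Its overall step comes with a -26.6 kcal/mol reaction energy in electronic energy between the separate, relaxed molecules of the two sides at M06-2X/def2-TZVP//B3LYP-D3(BJ)/def2-SVP in the gas phase. Going from B3LYP-D3(BJ)/def2-SVP to M06-2X/def2-TZVP//B3LYP-D3(BJ)/def2-SVP, in electronic energy in the gas phase, raises the barrier, counted from the separated molecules, by 5.2 kcal/mol.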